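Let us start with the bonds we have to make and break, and put the whole step on the board: `CC(=O)[CH:9]=[N+:6]=[N-:7].c1coc(C[C:2]#[CH:5])n1>>CC(=O)[C@@H:9]1[N:6]=[N:7][C:2](Cc2ncco2)=[CH:5]1`. Two bonds have to be made, C9-C5 and N7-C2. As drawn, no bond breaks outright, but C9-N6 drops to a single bond and C5-C2 drops to a double bond. Look at who meets whom. C9 is the diazo carbon and carries the carbonyl group, and N7 is the terminal nitrogen of the diazo group. C5 is the terminal alkyne carbon, with its hydrogen, and C2 is the inner alkyne carbon, with the methylene that leads to the oxazole ring. C9, N6, N7, C2 and C5 close up into a ring of five atoms. As drawn, from left to right, this step is a 1,3-dipolar cycloaddition of a diazo compound to an alkyne.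

So we have one saddle point to talk about, and the question on the board is simple. How high is it? And when we say "the barrier", which of several correct numbers do we mean? Let us agree on a starting convention: energies are given in electronic energy at ωB97M-V/def2-TZVP//B3LYP-D3(BJ)/def2-SVP in the gas phase and a barrier is counted from the separated molecules, unless something else is named. On that footing, the calculation finds a 15.9 kcal/mol barrier at ωB97M-V/def2-TZVP//B3LYP-D3(BJ)/def2-SVP in the gas phase, in electronic energy, above the separated molecules.

Now we walk along the kinds of energy, one at a time, and write each beside that starting value. Our next entry on the board is a 17.1 kcal/mol barrier at ωB97M-V/def2-TZVP//B3LYP-D3(BJ)/def2-SVP in the gas phase, in electronic energy with zero-point energy, above the separated molecules. Enthalpy comes next, and there we write a 16.5 kcal/mol barrier at ωB97M-V/def2-TZVP//B3LYP-D3(BJ)/def2-SVP in the gas phase, in enthalpy, above the separated molecules.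

Then comes the kind that people usually mean when they talk about rates. The free energy of activation is the free energy of the saddle point minus that of the separated molecules in a chosen standard state. Our first entry of this kind is a 30.5 kcal/mol barrier at ωB97M-V/def2-TZVP//B3LYP-D3(BJ)/def2-SVP in the gas phase, in free energy (harmonic, 1 atm), above the separated molecules. What happens when we treat the low modes differently? The computed entry is a 31.1 kcal/mol barrier at ωB97M-V/def2-TZVP//B3LYP-D3(BJ)/def2-SVP in the gas phase, in free energy (low modes after Grimme, 1 atm), above the separated molecules.

That leaves the standard state, which we can change for each treatment of the low modes. With the harmonic treatment, we have a 28.6 kcal/mol barrier at ωB97M-V/def2-TZVP//B3LYP-D3(BJ)/def2-SVP in the gas phase, in free energy (harmonic, 1 M), above the separated molecules. With the low modes handled the other way, we arrive at a 29.2 kcal/mol barrier at ωB97M-V/def2-TZVP//B3LYP-D3(BJ)/def2-SVP in the gas phase, in free energy (low modes after Grimme, 1 M), above the separated molecules.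

Where does the step lead, once the ring is closed? The path has a reaction energy of -45.9 kcal/mol at ωB97M-V/def2-TZVP//B3LYP-D3(BJ)/def2-SVP in the gas phase, in electronic energy, between the minima at the two ends of the path. The geometry's own method has a reaction energy of -41.5 kcal/mol at B3LYP-D3(BJ)/def2-SVP in the gas phase, in electronic energy, between the minima at the two ends of the path.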